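What separates the E-alkene path from the Z-alkene path when this structure rearranges?

Let us begin with what the two paths share: the same reactant and the same bond changes. Both set out from `C[N+:2](C)([C@@H:5](c1ccccc1)[CH:4]=[CH2:7])[O-:8]`. Read it atom by atom. N2 carries a positive formal charge and holds two methyl groups, O8 and C5. O8 carries the negative formal charge. C5 holds the phenyl ring and is joined to C4, and C4 is double-bonded to C7, a methylene end. Trace the chain of reacting atoms: O8 on N2, N2 on C5, C5 on C4, C4 on C7. Drawn for the Z-alkene, the change is `C[N+:2](C)([C@@H:5](c1ccccc1)[CH:4]=[CH2:7])[O-:8]>>C[N:2](C)[O:8][CH2:7]/[CH:4]=[CH:5]\c1ccccc1`.

Now look at what that drawing asks of these atoms. C7-O8 forms and C5-N2 breaks, in the same step. C4-C5 rises to a double bond, and C7-C4 drops to a single bond. The formal charges on N2 and O8 are gone in the product. The E-alkene path makes and breaks the same bonds. The two paths part in the name of the new alkene. The Z-alkene path ends at `C[N:2](C)[O:8][CH2:7]/[CH:4]=[CH:5]\c1ccccc1`, with the phenyl ring and C7 on the same side of C4-C5, and the E-alkene path ends at `CN(C)OC/C=C/c1ccccc1`, with these two on opposite sides.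

Three things are open. How far have the two bonds come at each transition state? How high is the barrier on each path? And what differs between the two transition states?

Two conventions come in here. Here the level is ωB97M-V/def2-TZVP//B3LYP-D3(BJ)/def2-SVP in the gas phase, energies are told in electronic energy and a barrier is measured from the reactant at its lowest located minimum, save where something else is named. The charges are IAO charges and the bond orders are of Wiberg's kind, in the IAO basis, at B3LYP-D3(BJ)/def2-SVP.

Follow the Z-alkene path to its saddle point: on average the two forming and breaking bonds stand at 34% of their change in bond order at the Z-alkene transition state. Then walk along the E-alkene path in the same way: on average the two forming and breaking bonds stand at 26% of their change in bond order at the E-alkene transition state. Where on the path does that put the two saddle points? The transition state is early in both paths.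

Now for their heights. From the E-alkene path to the Z-alkene path the barrier in electronic energy above the reactant at its lowest located minimum at ωB97M-V/def2-TZVP//B3LYP-D3(BJ)/def2-SVP in the gas phase goes up by 7.4 kcal/mol, from 15.5 kcal/mol to 22.9 kcal/mol. The E-alkene path is favoured over the Z-alkene path, of the paths computed.

What sets the two transition states apart? Take it one question at a time, beginning with the bonds. Which of the two has come further on each path? At the Z-alkene transition state, C7-O8 is less advanced than C5-N2, and at the E-alkene transition state, C7-O8 is less advanced than C5-N2.

Next comes the oxygen, the atom that takes up the new bond. The charge on O8 at the Z-alkene transition state, -0.49 e, is more positive than that at the E-alkene transition state, -0.53 e.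

What of the carbons at the two ends of the change, the nitrogen, and the balance between the two bonds? The two paths are about the same in the charge on C7, the charge on C5, the charge on N2 and the synchronicity, all at the transition state.

The products come next, each at the end of its own path. The reaction energy in electronic energy between the reactant and the product, each at its lowest located minimum at ωB97M-V/def2-TZVP//B3LYP-D3(BJ)/def2-SVP in the gas phase on the E-alkene path, -14.3 kcal/mol, is lower than that on the Z-alkene path, -13.0 kcal/mol.

One last comparison stays with the two barriers: the barrier in electronic energy above the reactant at its lowest located minimum at B3LYP-D3(BJ)/def2-SVP in the gas phase on the Z-alkene path, 11.2 kcal/mol, is higher than that on the E-alkene path, 6.0 kcal/mol.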